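Notes to self on the double hydrogen transfer between `[H]/[N:4]=[CH:5]\N` and `C=C(C)[CH2:2][NH2:3]`.

Bonds to be made: C5-H2 forms and N4-H3 forms. Bonds to be given up: H2-C2 breaks and H3-N3 breaks. Reading the drawn structures, the allylic amine hands over one hydrogen from its carbon C2 and one from its nitrogen N3. The amidine takes them up at C5 and N4, the two atoms of its double bond. Going with that, C2-N3 rises to a double bond and C5-N4 drops to a single bond. The products are the imine `[H]/N=C/C(=C)C` and the diamine `NCN`. The whole thing in one line: `[H]/[N:4]=[CH:5]\N.C=C(C)[CH2:2][NH2:3]>>[H]/[N:3]=[CH:2]/C(=C)C.N[CH2:5][NH2:4]`.

Counting round the reacting atoms C2, H2, C5, N4, H3, N3 gives a ring of six atoms at the transition state. The methyl group, the methylene end of the alkene and the amino group on C5 stay as drawn on both sides.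

Questions I want answered as I walk along the path. Where do the two hydrogens stand near the start of the stretch in which the bonds change, and what is the energy there? Where on that stretch does the transition state lie? Does the path have a single stage or several? Within each transfer, is the old bond as far along as the new one at the top? How high is the barrier?

Conventions, so I do not mix things up on rereading: unless something else is named, an energy here is an electronic energy at B3LYP-D3(BJ)/def2-SVP in the gas phase, and a barrier is counted from the complex of the two partners. Also, the bond orders are of Wiberg's kind, in the IAO basis and the charges are IAO charges.

Start at the reactant end, and look at the distances from H2 to C5 and from H3 to N4, next to the two bonds that still hold these hydrogens. In the calculation, at 2% of the stretch of the path in which the bonds change the electronic energy at B3LYP-D3(BJ)/def2-SVP in the gas phase is 20.6 kcal/mol above the complex of the two partners, with C5-H2 at 1.89 Å (bond order 0.05), N4-H3 at 1.76 Å (0.09), H2-C2 at 1.12 Å (0.87), H3-N3 at 1.03 Å (0.84).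

Next thing to look for is the top. According to the computed path, the transition state comes at 52% of the stretch of the path in which the bonds change, and judged by how far the bond changes have come, the transition state is central. On the shape of the profile, the path has a single stage.

Now each hydrogen at the saddle point, taken on its own with its old bond and its new one. For the hydrogen travelling between the carbons, H2-C2 and C5-H2 are about equally far along at the transition state. For the one travelling between the nitrogens, at the transition state, H3-N3 and N4-H3 are about equally far along.

For the height, the optimised saddle point has a barrier of 45.7 kcal/mol in electronic energy above the complex of the two partners at B3LYP-D3(BJ)/def2-SVP in the gas phase. A single-point energy on the same geometry gives a barrier of 52.9 kcal/mol in electronic energy above the complex of the two partners at ωB97M-V/def2-TZVP//B3LYP-D3(BJ)/def2-SVP in the gas phase.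

Finally the product side. Here the thing to check is where H2 and H3 stand relative to their new partners C5 and N4 and to the atoms they came from: at 75% of the stretch of the path in which the bonds change the electronic energy at B3LYP-D3(BJ)/def2-SVP in the gas phase is 30.5 kcal/mol above the complex of the two partners, with C5-H2 at 1.12 Å (bond order 0.82), N4-H3 at 1.04 Å (0.77), H2-C2 at 1.70 Å (0.11), H3-N3 at 1.57 Å (0.16).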